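`CN(C)/[CH:1]=[CH:7]/[CH:5]=[CH2:2].C=C[CH:6]=[O:9]`

The ring where the bonds change has six atoms at the transition state: C1, C7, C5, C2, C6 and O9, in that order around, and the approach here is exo. The reaction as drawn: `CN(C)/[CH:1]=[CH:7]/[CH:5]=[CH2:2].C=C[CH:6]=[O:9]>>C=C[C@@H:6]1[CH2:2][CH:5]=[CH:7][C@@H:1](N(C)C)[O:9]1`.

Four of the ring atoms come from `CN(C)/[CH:1]=[CH:7]/[CH:5]=[CH2:2]`, an open chain of four carbons. Its double bonds are C7-C1 and C2-C5, with the single bond C5-C7 between them. C1 carries the dimethylamino group through its nitrogen, plus one hydrogen. C7 and C5 each carry one hydrogen, and C2 is the unsubstituted methylene end.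

The other two ring atoms come from `C=C[CH:6]=[O:9]`, an aldehyde. C6 is the aldehyde carbon and O9 its oxygen. C6 carries one hydrogen and a vinyl group, and the double bond of that vinyl group lies outside the ring of reacting atoms.

Two new bonds form: C2-C6 joins the methylene end to the aldehyde carbon, and C1-O9 joins the amino-bearing carbon to the oxygen. No bond breaks as drawn. C5-C7 rises to a double bond, while C2-C5, C7-C1 and C6-O9 each drop to a single bond.

The product, `C=C[C@@H]1CC=C[C@@H](N(C)C)O1`, is a six-membered ring with one oxygen and one carbon-carbon double bond in it. With labels it reads `C=C[C@@H:6]1[CH2:2][CH:5]=[CH:7][C@@H:1](N(C)C)[O:9]1`. The dimethylamino group stays on C1, so C1 now holds both a nitrogen and the ring oxygen O9. The vinyl group stays on C6, the other ring carbon bonded to O9, and it keeps its double bond. C2 is now a ring methylene between C6 and C5. C5 and C7 are the two carbons of the ring double bond, with C7 next to C1. C1 and C6 are both drawn as stereocentres.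

36 reactions that we have computed ourselves make up a card of this reaction's class: each, as drawn, a hetero-Diels-Alder reaction of a diene with a heterodienophile, each with a path that joins its two ends; all of them are computed here along the path that takes the exo approach, and pair butadiene or a 1-substituted open-chain diene with an aliphatic aldehyde. Energies are electronic energies at ωB97M-V/def2-TZVP//B3LYP-D3(BJ)/def2-SVP in the gas phase; a barrier counts from the separated molecules. The card's barriers have a median of 27.4 kcal/mol; eight of ten lie between 21.1 kcal/mol and 30.8 kcal/mol. Tried on its own members, each left out in turn, the median of the others misses the calculated barrier by 2.8 kcal/mol on the mean; 50% of these estimates lie within two kcal/mol. For this reaction the estimate, the median of the other members, is 27.5 kcal/mol. Calculated, the barrier is 16.4 kcal/mol. Among the card's barriers this one lies under the lower end of the span that holds eight of ten. At 11.1 kcal/mol too high, the estimate's miss is larger than the card's mean error of 2.8 kcal/mol. At the saddle point, C2-C6 measures 2.00 Å to 2.19 Å in eight of ten of the card's reactions, 2.08 Å by the card's estimate and 1.94 Å in the calculation; C1-O9 measures 1.87 Å to 2.05 Å in eight of ten of the card's reactions, 1.97 Å by the card's estimate and 2.21 Å in the calculation. By how far its bonds have changed, this is an early transition state.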